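`O=[C:7]1[O:9][C@H:5]2[CH:1]=[CH:10][C@:2]1(Cl)[CH:6]=[C:4]2c1ccco1`

Look first at the two atoms that carry the bridge. C2 bears the chlorine and is bonded to the carbonyl carbon C7, while C5 bears a hydrogen and is bonded to O9, which links it to C7. Next to C5 stands C4, and C4 carries the furan ring. Here is the step as drawn: `O=[C:7]1[O:9][C@H:5]2[CH:1]=[CH:10][C@:2]1(Cl)[CH:6]=[C:4]2c1ccco1>>O=[C:7]=[O:9].Cl[c:2]1[cH:10][cH:1][cH:5][c:4](-c2ccco2)[cH:6]1`.

The step drawn here, read from left to right, is a retro-Diels-Alder loss of carbon dioxide from the bicyclic adduct of a 2-pyrone and an alkyne.

What has to change? Two bonds break, C2-C7 and C5-O9, and the carbon ring that stays behind is a benzene ring. What would you predict from that alone? The forecaster argued that losing so stable a molecule and gaining a benzene ring should outweigh the two lost sigma bonds, and it expected a strongly downhill step. The forecaster reasoned that the ring should already be gaining benzene character at the transition state, which should keep the barrier down. The forecaster thought that the chlorine on C2 should weaken C2-C7. The furan ring on C4 should also stabilise the transition state by conjugation.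

So how high is the barrier? Energies are given in electronic energy at ωB97M-V/def2-TZVP//B3LYP-D3(BJ)/def2-SVP in the gas phase, unless something else is named, and a barrier is counted from the reactant at its lowest located minimum. The calculation arrives at a 20.3 kcal/mol barrier in electronic energy above the reactant at its lowest located minimum at ωB97M-V/def2-TZVP//B3LYP-D3(BJ)/def2-SVP in the gas phase. Concerning the height of the saddle point, the blind forecast of 27.0 kcal/mol for the barrier in electronic energy above the reactant at its lowest located minimum at ωB97M-V/def2-TZVP//B3LYP-D3(BJ)/def2-SVP in the gas phase came out 6.7 kcal/mol too high.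

Now walk through the kinds of energy. Zero-point energy comes first, with an 18.6 kcal/mol barrier in electronic energy with zero-point energy above the reactant at its lowest located minimum at ωB97M-V/def2-TZVP//B3LYP-D3(BJ)/def2-SVP in the gas phase. Enthalpy brings an 18.8 kcal/mol barrier in enthalpy above the reactant at its lowest located minimum at ωB97M-V/def2-TZVP//B3LYP-D3(BJ)/def2-SVP in the gas phase. The harmonic treatment of free energy yields an 18.2 kcal/mol barrier in free energy (harmonic, 1 atm) above the reactant at its lowest located minimum at ωB97M-V/def2-TZVP//B3LYP-D3(BJ)/def2-SVP in the gas phase. Treat the low modes after Grimme and you have an 18.3 kcal/mol barrier in free energy (low modes after Grimme, 1 atm) above the reactant at its lowest located minimum at ωB97M-V/def2-TZVP//B3LYP-D3(BJ)/def2-SVP in the gas phase.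

What is a standard state? It is the fixed reference concentration at which each dissolved species is taken when its free energy is counted. On that footing the harmonic treatment gives an 18.2 kcal/mol barrier in free energy (harmonic, 1 M) above the reactant at its lowest located minimum at ωB97M-V/def2-TZVP//B3LYP-D3(BJ)/def2-SVP in the gas phase. The Grimme treatment gives an 18.3 kcal/mol barrier in free energy (low modes after Grimme, 1 M) above the reactant at its lowest located minimum at ωB97M-V/def2-TZVP//B3LYP-D3(BJ)/def2-SVP in the gas phase.

And the starting point of the count? The path begins at a minimum of its own, and from there you get a 19.4 kcal/mol barrier in electronic energy above the minimum at the reactant end of the path at ωB97M-V/def2-TZVP//B3LYP-D3(BJ)/def2-SVP in the gas phase.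

Where does the step lead? The path closes with a reaction energy in electronic energy between the minima at the two ends of the path at ωB97M-V/def2-TZVP//B3LYP-D3(BJ)/def2-SVP in the gas phase that comes to -50.6 kcal/mol. Beside it stands a reaction energy in electronic energy between the minima at the two ends of the path at B3LYP-D3(BJ)/def2-SVP in the gas phase that comes to -55.8 kcal/mol. The separated molecules show a reaction energy in electronic energy between the separate, relaxed molecules of the two sides at ωB97M-V/def2-TZVP//B3LYP-D3(BJ)/def2-SVP in the gas phase that comes to -47.0 kcal/mol. The blind forecast of -52.0 kcal/mol for the reaction energy in electronic energy between the separate, relaxed molecules of the two sides at ωB97M-V/def2-TZVP//B3LYP-D3(BJ)/def2-SVP in the gas phase came out 5.0 kcal/mol too low.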